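The bonds to be made and broken can be read from the reaction as drawn: `CC(=O)[C:9]#[N+:1][N-:4]C.COC[C:5]#[N:2]>>COC[c:5]1[n:4](C)[n:1][c:9](C(C)=O)[n:2]1`.

As drawn, from left to right, this step is a 1,3-dipolar cycloaddition of a nitrile imine to a cyano group.

Two bonds have to be made, C9-N2 and N4-C5, and no pair of bonded atoms comes apart. C9-N2 joins the carbon end of the nitrile imine to the nitrogen of the cyano group, and N4-C5 joins the nitrogen end of the nitrile imine to the cyano carbon. The reactant side holds two molecules. One is the nitrile imine `C[N-:4][N+:1]#[C:9]C(C)=O`, a chain of C9, N1 and N4 with a positive formal charge on N1 and a negative formal charge on N4. The other is the nitrile `COC[C:5]#[N:2]`, in which N2 and C5 form the cyano group. The product side holds one neutral molecule, the triazole `COC[c:5]1[n:2][c:9](C(C)=O)[n:1][n:4]1C`, with a five-membered ring of C5, N4, N1, C9 and N2. C9-N1 and N2-C5, each drawn as a triple bond on the reactant side, are ring bonds of the triazole and are no longer triple. At the reacting atoms, C9 carries an acetyl group, C5 a methoxymethyl group and N4 a methyl group, while N1 and N2 carry no substituent.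

Energies, geometries and harmonic frequencies alike come from B3LYP-D3(BJ)/def2-SVP, gas phase; in this class two molecules become one; each reaction energy is the difference between the separate, relaxed molecules of the two sides: what the product side has, less what the reactant side has; free energies are for ideal gases at 298.15 K, each species at 1 atm. The correction of this step is +20.4 kcal/mol: its reaction energy is -84.9 kcal/mol in electronic energy and -64.5 kcal/mol in free energy. Two molecules end as one, so free motion has turned into vibration: the entropy term alone comes to +16.5 kcal/mol; the rest of the correction, +3.9 kcal/mol, is zero-point energy and thermal enthalpy. Whatever the class, over 22,021 computed steps in which two molecules become one, the largest with 28 non-hydrogen atoms, the corrections centre on a median of +18.1 kcal/mol, with four in five between +16.1 kcal/mol and +19.7 kcal/mol; for a similar step of a class not counted here: add 18.1 kcal/mol to its electronic reaction energy; margin 2.0 kcal/mol. That margin comes from the classes counted, most of them cycloadditions, and does not hold for every class: many steps that join two molecules add only about 15 kcal/mol. Within the class, over 63 counted steps, the correction has its median at +19.5 kcal/mol; +18.5 kcal/mol to +20.3 kcal/mol holds four of five; this step lies over that range. For a further step of the class: add 19.5 kcal/mol to its electronic reaction energy to obtain the one in free energy; margin 1.0 kcal/mol, that range's farthest reach from its median; neither margin says how accurate a reaction energy is at this level: each measures the spread of the correction. Here the rule by the count of molecules yields -66.8 kcal/mol and the calculation -64.5 kcal/mol: a gap of 2.3 kcal/mol, outside that rule's margin of 2.0 kcal/mol. The class's rule, worked likewise: -84.9 kcal/mol plus 19.5 kcal/mol gives -65.4 kcal/mol, 0.9 kcal/mol from the computed -64.5 kcal/mol, inside the class's margin of 1.0 kcal/mol; the nearer estimate is the class's; since the class's margin is the longer side of the class's range, a step beyond the end nearer the median can still lie inside that margin.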